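Question: what barrier and what kind of transition state belong to the step `COC[C:6]1=[C:8](C(=O)OC)[C:5](=[O:7])[C:4](=[O:1])[O:2]1>>COC[C:6]([C:8](C(=O)OC)=[C:5]=[O:7])=[O:2].[C-:4]#[O+:1]`?

The forecaster reasoned that C4-C5 would be the weak point of the ring, being a link between two carbonyl carbons. The forecaster expected this bond to be clearly stretched at the transition state.

The step drawn here, read from left to right, is a loss of carbon monoxide from a furan-2,3-dione to an alpha-oxoketene.

The drawing settles the atoms. The ring has five members: O2, C4, C5, C8 and C6. C4 carries O1, C5 carries O7, C6 carries the methoxymethyl group and C8 carries the ester group. Two bonds break, O2-C4 and C4-C5, and both end at C4, so C4 leaves with O1 as carbon monoxide. C4-O1 rises to a triple bond. In the open chain O2-C6 rises to a double bond and C5-C8 rises to a double bond, while C8-C6 drops to a single bond.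

The forecaster judged O2-C4 to have partial double-bond character from the lone pair of O2, and it expected this bond to stretch less. The forecaster reasoned that the ring would have to give up its conjugation before the strong triple bond of carbon monoxide could form, and it expected the barrier to come from that loss. From the two stretches the forecaster concluded that the transition state would be central.

With the drawing and the expectations in place, the energies come next. For the energies of this answer, barriers are counted from the reactant at its lowest located minimum; unless something else is named they are given in free energy (low modes after Grimme, 1 M), in the gas phase, at B3LYP-D3(BJ)/def2-TZVP//B3LYP-D3(BJ)/def2-SVP. The climb from the ring to the saddle point comes out in the calculation as a barrier of 19.6 kcal/mol in free energy (low modes after Grimme, 1 M) above the reactant at its lowest located minimum at B3LYP-D3(BJ)/def2-TZVP//B3LYP-D3(BJ)/def2-SVP in the gas phase. The blind forecast of 33.0 kcal/mol for the barrier in free energy (low modes after Grimme, 1 M) above the reactant at its lowest located minimum at B3LYP-D3(BJ)/def2-TZVP//B3LYP-D3(BJ)/def2-SVP in the gas phase was 13.4 kcal/mol too high. Beyond the saddle point lie carbon monoxide and the alpha-oxoketene, with a reaction energy in free energy (low modes after Grimme, 1 M) between the separate, relaxed molecules of the two sides at B3LYP-D3(BJ)/def2-TZVP//B3LYP-D3(BJ)/def2-SVP in the gas phase that comes to -1.8 kcal/mol.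

The question of geometry starts with the carbon-oxygen bond at C4. In the ring of the starting molecule the calculation has an O2-C4 distance of 1.41 Å at the reactant end of the path, and the optimised saddle point has an O2-C4 distance of 2.09 Å at the transition state. On this bond, the forecast of 1.76 Å for O2-C4 was 0.33 Å too short. The path takes the carbon-carbon bond at C4 from a C4-C5 distance of 1.56 Å at the reactant end of the path to a C4-C5 distance of 2.13 Å at the transition state. The forecast of 2.02 Å for C4-C5 was 0.11 Å too short, which counts as a hit.

Bond orders and charges are the next thing to read. The bond orders are of Wiberg's kind, in the IAO basis and the charges are IAO charges, at B3LYP-D3(BJ)/def2-SVP. For the two breaking bonds at the saddle point, the bond order of O2-C4 at the transition state, 0.23, is smaller than that of C4-C5, 0.32. At that same point the leaving unit has a bond order of 2.41 for C4-O1 at the transition state, and the new ketene end has a bond order of 1.38 for C5-C8 and a bond order of 2.02 for C5-O7. On the side of C6 the structure shows a bond order of 1.66 for O2-C6 and a bond order of 1.12 for C8-C6.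

Charges are best read in pairs, each atom at both ends of this stretch of path. O2 carries -0.29 e on O2 at the reactant end of the path, then -0.38 e on O2 at the transition state. C4 carries 0.47 e on C4 at the reactant end of the path, then 0.26 e on C4 at the transition state. C5 carries 0.30 e on C5 at the reactant end of the path, then 0.45 e on C5 at the transition state.

How far have the breaking bonds come? O2-C4 stands at 77% of its change in bond order, and C4-C5 stands at 63% of its change in bond order. The two breaking bonds have made 70% of their change in bond order on average, with a synchronicity of 0.91 at the transition state. The path runs in one stage. As for the position of the saddle point along the path, the blind forecast that the transition state would be central does not hold: the saddle point is late.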